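`C1CCC([C@@H:2]([CH:5]=[CH2:1])[S:7][C:6]#[N:8])C1>>C1CCC(/[CH:2]=[CH:5]/[CH2:1][N:8]=[C:6]=[S:7])C1`

`c1cncc([C@@H:2]([CH:5]=[CH2:1])[S:7][C:6]#[N:8])c1>>c1cncc(/[CH:2]=[CH:5]/[CH2:1][N:8]=[C:6]=[S:7])c1`

Each of the two reactions drawn here, read from left to right, is a [3,3]-sigmatropic rearrangement of an allylic cyanate or thiocyanate to an isocyanate or isothiocyanate.

Same in both: an allyl unit C1, C5, C2 with a thiocyanate group on C2, its sulfur S7 bound to C2 and its cyano carbon C6 triply bound to N8. C5-C1 is the terminal vinyl double bond, and C2 is a stereocentre carrying one hydrogen. The bond changes are the same for the cyclopentyl member and the 3-pyridyl member. N8-C1 forms and S7-C2 breaks. In the same step, C2-C5 rises to a double bond and C5-C1 drops to a single bond. C6-S7 rises to a double bond, and N8-C6 drops to a double bond. C1, C5, C2, S7, C6 and N8 make up the ring of six atoms at the transition state.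

The one changed group sits directly on C2, the atom that loses its bond to S7. In the cyclopentyl member it is a saturated ring of five carbons. In the 3-pyridyl member it is a pyridine ring of six atoms, its ring nitrogen two bonds from the carbon joined to C2. Each product is an allylic isothiocyanate: N8, C6 and S7 form the isothiocyanate group on the methylene C1, and the changed group stays on C2, now an alkene carbon.

Two barriers that lie 1.0 kcal/mol or less apart count as too close to call; the kind of energy and the medium stay the same throughout: electronic energy, in the gas phase; a barrier means, for both members, the height above the reactant at its lowest located minimum; no structure is optimised anew for either level: the geometries are those of B3LYP-D3(BJ)/def2-SVP.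

At M06-2X/def2-TZVP the calculation gives 23.8 kcal/mol for the cyclopentyl member and 21.3 kcal/mol for the 3-pyridyl member; between the two lies a gap of 2.5 kcal/mol, the 3-pyridyl member being the lower.

The barriers at ωB97M-V/def2-TZVP are 24.8 kcal/mol for the cyclopentyl member and 22.5 kcal/mol for the 3-pyridyl member; the 3-pyridyl member's is the lower by 2.3 kcal/mol.

The cyclopentyl member's barrier moves by +1.0 kcal/mol from M06-2X/def2-TZVP to ωB97M-V/def2-TZVP, the 3-pyridyl member's by +1.2 kcal/mol: the gap (the 3-pyridyl member's barrier less the cyclopentyl member's) goes from -2.5 kcal/mol to -2.3 kcal/mol and so moves by 0.2 kcal/mol.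

For the 209 pairs counted in this class, which 152 reactions make up, the median size of a barrier's move is 2.4 kcal/mol, that of a gap's move 0.2 kcal/mol; 0.3 kcal/mol or less is the move of eight gaps in ten; where the gap is called at M06-2X/def2-TZVP, in 141 pairs, the order holds at ωB97M-V/def2-TZVP in 136, turns in none and is too close to call in 5; this pair is one of those counted.

Should a further pair of this class come up, the gap at M06-2X/def2-TZVP stands for the gap at ωB97M-V/def2-TZVP, give or take 0.3 kcal/mol in eight cases of ten; the barriers themselves move at least twice as far: 2.4 kcal/mol in the median against 0.2 kcal/mol; the 0.3 kcal/mol comes from the spread of the gaps' moves and says nothing of the error of either level.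

This pair's gap moves by 0.2 kcal/mol, within the allowance of 0.3 kcal/mol; the order of the two holds, with the 3-pyridyl member the lower at M06-2X/def2-TZVP as at ωB97M-V/def2-TZVP.

How often such an estimate holds was counted on some computed cases of the class; for further cases it may hold less often.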